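Look at what sits on the reacting atoms. In `CC(C)(C)[CH:4]=[N+:6]=[N-:3]` you have a diazo unit: C4 carries a tert-butyl group and a hydrogen, N6 stands in the middle, and N3 stands at the end. In `CO[C:2]#[CH:8]` you have a triple bond between C2 and C8: C2 carries a methoxy group, and C8 carries a hydrogen. What can these two do to each other? They can close a ring of five atoms, and they can do it in two ways.

One way is drawn like this: `CC(C)(C)[CH:4]=[N+:6]=[N-:3].CO[C:2]#[CH:8]>>CO[C:2]1=[CH:8][N:3]=[N:6][C@@H:4]1C(C)(C)C`. Here C4-C2 forms and N3-C8 forms. The carbon with the tert-butyl group ends up bonded to the methoxy carbon, and this is the substituted carbon at carbon path. The other way is drawn like this: `CC(C)(C)[CH:4]=[N+:6]=[N-:3].CO[C:2]#[CH:8]>>CO[C:2]1=[CH:8][C@H:4](C(C)(C)C)[N:6]=[N:3]1`. Here C4-C8 forms and N3-C2 forms. The methoxy carbon ends up bonded to nitrogen, and this is the substituted carbon at nitrogen path. In both drawings C4-N6 drops to a single bond and C2-C8 drops to a double bond.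

Which way should it go, from the structures alone? The forecaster reasoned that the diazo compound would act as a nucleophilic dipole, with its electron-rich end at C4 and its electrophilic end at N3. The forecaster reasoned that the methoxy group would polarize the alkyne and leave the larger share of filled density on C8. It thought that C2 could accept positive charge with help from the oxygen lone pair. The forecaster expected that C4 would attack C8 and that N3 would then close onto the electrophilic C2. The forecaster argued that the other path would force C4 onto an already electron-rich carbon (a mistake, since that carbon, C2, is the electron-poor end of the alkyne) and would put the tert-butyl group next to the methoxy group. The forecaster expected that the substituted carbon at nitrogen path would have the lower barrier, and it judged that a definite gap would separate the two.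

Unless the sentence names something else, read every energy as electronic energy at ωB97M-V/def2-TZVP on geometries from B3LYP-D3(BJ)/def2-SVP in the gas phase and every barrier as measured from the separated molecules. On the order of the two barriers: the blind forecast that the substituted carbon at nitrogen path would have the lower barrier does not hold: the barrier in electronic energy above the separated molecules at ωB97M-V/def2-TZVP//B3LYP-D3(BJ)/def2-SVP in the gas phase on the substituted carbon at nitrogen path, 14.9 kcal/mol, is higher than that on the substituted carbon at carbon path, 12.2 kcal/mol. The blind forecast of 4.0 kcal/mol for the gap by which the substituted carbon at nitrogen path would lie below the other, both barriers taken in electronic energy above the separated molecules at ωB97M-V/def2-TZVP//B3LYP-D3(BJ)/def2-SVP in the gas phase, came out 6.7 kcal/mol too large.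

Now follow each path to its saddle point. The reacting atoms form a ring of five atoms at either transition state. The optimised structures have C4-C2 at 2.25 Å and N3-C8 at 2.42 Å at the transition state of the substituted carbon at carbon path. The rival shows C4-C8 at 2.29 Å and N3-C2 at 2.44 Å at the transition state of the substituted carbon at nitrogen path. The transition state is early in both paths.

How far apart do the two barriers lie? In the calculation, the barrier in electronic energy above the separated molecules at ωB97M-V/def2-TZVP//B3LYP-D3(BJ)/def2-SVP in the gas phase of the substituted carbon at nitrogen path lies 2.7 kcal/mol above that of the substituted carbon at carbon path. The substituted carbon at carbon path is favoured over the substituted carbon at nitrogen path, of the paths computed. A second pair of barriers comes from the geometry optimisation: the barrier in electronic energy above the separated molecules at B3LYP-D3(BJ)/def2-SVP in the gas phase on the substituted carbon at carbon path, 8.8 kcal/mol, is lower than that on the substituted carbon at nitrogen path, 10.8 kcal/mol. And the products? The reaction energy in electronic energy between the separate, relaxed molecules of the two sides at ωB97M-V/def2-TZVP//B3LYP-D3(BJ)/def2-SVP in the gas phase on the substituted carbon at carbon path, -68.6 kcal/mol, and that on the substituted carbon at nitrogen path, -68.7 kcal/mol, are about the same.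

What tells the two transition states apart? The charges are IAO charges and the bond orders are of Wiberg's kind, in the IAO basis, at B3LYP-D3(BJ)/def2-SVP. Start at C4, the carbon that bears the tert-butyl group. The charge on C4 at the transition state of the substituted carbon at nitrogen path, -0.12 e, is more positive than that at the transition state of the substituted carbon at carbon path, -0.15 e. Now the end nitrogen: the charge on N3 at the transition state of the substituted carbon at nitrogen path, -0.15 e, is more negative than that at the transition state of the substituted carbon at carbon path, -0.09 e.

Does the charge on N3 at the transition state go along with the barrier here?

In this pair the lower barrier in electronic energy above the separated molecules at ωB97M-V/def2-TZVP//B3LYP-D3(BJ)/def2-SVP in the gas phase goes with the less negative charge on N3 at the transition state.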